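We begin at the board with the ring of atoms in which the bonds change, and to find it we write out the step as drawn: `C/[N+:4]([O-:8])=[CH:7]/c1ccccc1Cl.CS[C:3]#[C:1]C>>CS[C:3]1=[C:1](C)[C@@H:7](c2ccccc2Cl)[N:4](C)[O:8]1`. As drawn, from left to right, this step is a 1,3-dipolar cycloaddition of a nitrone to an alkyne.

Let us read the structures. In the nitrone, C7 carries the chlorophenyl group and one hydrogen, N4 carries a methyl group and the positive formal charge, and O8 carries the negative one. In the alkyne, C3 carries the methylthio group and C1 a methyl group. Two bonds form, C7-C1 and O8-C3. C7-N4 drops to a single bond, and the triple bond C1-C3 stands as a double bond in the product. At the saddle point the reacting atoms C7, N4, O8, C3 and C1 form a ring of five atoms.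

Now our questions. How high does this saddle point stand above the separated molecules? How far apart do our levels put it? And what reaction energy does each level give?

The saddle point and the minima on both sides are optimised at B3LYP-D3(BJ)/def2-SVP, and every other level is a single point on those geometries. For what comes, the level is B3LYP-D3(BJ)/def2-SVP in the gas phase, the energies are given in electronic energy and a barrier is counted from the separated molecules, unless something else is named.

We write the shifts on the board before any barrier, taking the other levels one at a time. For the first of them, set against B3LYP-D3(BJ)/def2-SVP, PBE0-D3(BJ)/def2-TZVP//B3LYP-D3(BJ)/def2-SVP raises the barrier, counted from the separated molecules, by 4.4 kcal/mol; both barriers are in electronic energy in the gas phase. For the second, set against B3LYP-D3(BJ)/def2-SVP, ωB97M-V/def2-TZVP//B3LYP-D3(BJ)/def2-SVP raises the barrier, counted from the separated molecules, by 5.4 kcal/mol; both barriers are in electronic energy in the gas phase. For the third, set against B3LYP-D3(BJ)/def2-SVP, ωB97X-D/def2-TZVP//B3LYP-D3(BJ)/def2-SVP raises the barrier, counted from the separated molecules, by 8.8 kcal/mol; both barriers are in electronic energy in the gas phase.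

Now we write the barriers themselves, in the same order. The calculation gives the step a 10.7 kcal/mol barrier in electronic energy above the separated molecules at B3LYP-D3(BJ)/def2-SVP in the gas phase. Beside it we place a 15.1 kcal/mol barrier in electronic energy above the separated molecules at PBE0-D3(BJ)/def2-TZVP//B3LYP-D3(BJ)/def2-SVP in the gas phase. Then comes a 16.1 kcal/mol barrier in electronic energy above the separated molecules at ωB97M-V/def2-TZVP//B3LYP-D3(BJ)/def2-SVP in the gas phase. Our third single point brings a 19.5 kcal/mol barrier in electronic energy above the separated molecules at ωB97X-D/def2-TZVP//B3LYP-D3(BJ)/def2-SVP in the gas phase.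

Let us leave the saddle point and look at the two ends of the step, the separated nitrone and alkyne on one side and the ring product on the other. Our column opens with a reaction energy of -44.3 kcal/mol in electronic energy between the separate, relaxed molecules of the two sides at B3LYP-D3(BJ)/def2-SVP in the gas phase. Under it we write a reaction energy of -45.4 kcal/mol in electronic energy between the separate, relaxed molecules of the two sides at PBE0-D3(BJ)/def2-TZVP//B3LYP-D3(BJ)/def2-SVP in the gas phase. Then stands a reaction energy of -47.8 kcal/mol in electronic energy between the separate, relaxed molecules of the two sides at ωB97M-V/def2-TZVP//B3LYP-D3(BJ)/def2-SVP in the gas phase. The column closes with a reaction energy of -43.3 kcal/mol in electronic energy between the separate, relaxed molecules of the two sides at ωB97X-D/def2-TZVP//B3LYP-D3(BJ)/def2-SVP in the gas phase.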